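The bonds to be made and broken stand in the labels of `[H]/N=C/[NH:9][CH:4]=O>>[H][H].[H]/N=C/[N:9]=[C:4]=O`: H9-H4 forms, while C4-H4 and N9-H9 break. A class means here the same pattern of bonds that form, break or change their order, between the same elements; its members are steps of two public data sets, computed anew. The reactant `[H]/N=C/[NH:9][CH:4]=O` is an open chain of five heavy atoms, with no ring and no formal charge. At one end stands an imine nitrogen that bears one hydrogen and is double-bonded to a carbon, which bears one hydrogen of its own. That carbon is singly bonded to N9, the central nitrogen of the chain. N9 bears H9 and is singly bonded to C4. C4 is the carbon of a formyl group: it bears H4 and is double-bonded to the oxygen at the other end of the chain. H4 and H9 thus stand on neighbouring atoms, and C4 and N9 are directly bonded between them. Both hydrogens leave the chain as one molecule, dihydrogen, `[H][H]`, held by the new H9-H4 bond. N9-C4 rises to a double bond. In the other product, the isocyanate `[H]/N=C/[N:9]=[C:4]=O`, N9 and C4 bear no hydrogen, and C4 carries two double bonds, one to N9 and one to the oxygen. The imine end, with its nitrogen, its carbon and their two hydrogens, is drawn the same on both sides of the reaction, and so is the carbon-oxygen double bond at C4. At the saddle point the reacting atoms H4, C4, N9 and H9 form a ring of four atoms. Barriers from the minimum at the reactant end of the path, in electronic energy, in the gas phase, on geometries optimised at B3LYP-D3(BJ)/def2-SVP. From B3LYP/def2-SVP to B3LYP-D3(BJ)/def2-SVP this step's barrier goes from 86.9 kcal/mol to 86.7 kcal/mol: by -0.2 kcal/mol. The class's own record, 52 steps computed alike: a median move of -0.4 kcal/mol, eight of ten from -0.8 kcal/mol to -0.1 kcal/mol: this step lies inside that span. The class's median move, -0.4 kcal/mol, is small: what counts on a next step of this class computed alike is the allowance: the barrier at B3LYP/def2-SVP with the median added came within 0.4 kcal/mol of the barrier at B3LYP-D3(BJ)/def2-SVP in eight of ten or more of these steps. For this step the sum is 86.5 kcal/mol and the barrier at B3LYP-D3(BJ)/def2-SVP 86.7 kcal/mol: 0.2 kcal/mol apart, within the allowance; with nothing added the two barriers lie 0.2 kcal/mol apart; this step is one of the 52 steps counted.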